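Two bonds have to be made in `O=[C:8]=[C:2](F)F.N#CC[C:4]#[CH:7]>>N#CC[C:4]1=[CH:7][C:2](F)(F)[C:8]1=O`: C2-C7 forms and C8-C4 forms. No atom leaves either partner, and no bond on the drawing breaks outright. C2-C8, a double bond in the ketene `O=C=C(F)F`, drops to a single bond. C4-C7, a triple bond in the alkyne `C#CCC#N`, stands as a double bond in the product.

Each end of the new skeleton can be read from the drawing. C2 carries two fluorine atoms and C8 carries the oxygen. C7 is the terminal carbon with its hydrogen, and C4 bears the methylene group with the cyano group. Drawn as `N#CCC1=CC(F)(F)C1=O`, the product holds a four-membered ring.

As drawn, from left to right, this step is a [2+2] cycloaddition of a ketene with an alkyne to a cyclobutenone.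

How high is the saddle point between these two ends? From which zero is that height counted, and how does the figure move with the method and the surrounding medium? An energy needs its terms stated, and unless something else is named, barriers are counted from the separated molecules and given in electronic energy, in the gas phase, at ωB97M-V/def2-TZVP//B3LYP-D3(BJ)/def2-SVP. For this step, the calculation finds a barrier of 10.1 kcal/mol in electronic energy above the separated molecules at ωB97M-V/def2-TZVP//B3LYP-D3(BJ)/def2-SVP in the gas phase.

Is that the only possible starting point of the count? The two partners also form a complex at the reactant end of the path, and that minimum serves as a zero of its own. From it, the same saddle point stands at a barrier of 13.1 kcal/mol in electronic energy above the complex of the two partners at ωB97M-V/def2-TZVP//B3LYP-D3(BJ)/def2-SVP in the gas phase.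

How far apart do the two zeros lie on the level of the geometries themselves? Counted from the complex of the two partners the barrier in electronic energy at B3LYP-D3(BJ)/def2-SVP in the gas phase is 5.0 kcal/mol higher than counted from the separated molecules. Keep basis-set superposition in mind: with a double-zeta basis, partners that sit close use each other's basis functions, so the complex and the saddle point both come out a few kcal/mol too low relative to the separated molecules.

Now the geometries stay as they are and only the energy method changes. What does each method make of the same saddle point? With the saddle point and the minima on both sides kept as optimised at B3LYP-D3(BJ)/def2-SVP, the barrier in electronic energy above the separated molecules in the gas phase comes to 5.2 kcal/mol at B3LYP-D3(BJ)/def2-SVP, 3.4 kcal/mol at B3LYP-D3(BJ)/6-31G(d), 7.0 kcal/mol at M06-2X/6-31G(d), 11.1 kcal/mol at ωB97X-D/def2-TZVP and 10.1 kcal/mol at ωB97M-V/def2-TZVP.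

Each of these can also be set against the method that produced the geometries. In electronic energy in the gas phase, the change from B3LYP-D3(BJ)/def2-SVP to B3LYP-D3(BJ)/6-31G(d)//B3LYP-D3(BJ)/def2-SVP lowers the barrier, counted from the separated molecules, by 1.8 kcal/mol. Next, in electronic energy in the gas phase, the change from B3LYP-D3(BJ)/def2-SVP to M06-2X/6-31G(d)//B3LYP-D3(BJ)/def2-SVP raises the barrier, counted from the separated molecules, by 1.8 kcal/mol. Then, in electronic energy in the gas phase, the change from B3LYP-D3(BJ)/def2-SVP to ωB97X-D/def2-TZVP//B3LYP-D3(BJ)/def2-SVP raises the barrier, counted from the separated molecules, by 5.9 kcal/mol.

What happens once the molecules are surrounded by a continuum? At B3LYP-D3(BJ)/def2-SVP, in electronic energy, a conductor-like polarizable continuum model of acetonitrile in place of the gas phase lowers the barrier, counted from the separated molecules, by 1.1 kcal/mol. A second model of that same solvent comes next, and at B3LYP-D3(BJ)/def2-SVP, in electronic energy, the SMD (solvation model based on density) continuum model of acetonitrile in place of the gas phase lowers the barrier, counted from the separated molecules, by 1.8 kcal/mol. The remaining medium belongs to another solvent, and at B3LYP-D3(BJ)/def2-SVP, in electronic energy, a conductor-like polarizable continuum model of toluene in place of the gas phase moves the barrier, counted from the separated molecules, by 0.6 kcal/mol: the two values count as about the same.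

Where does the step lead, once the ring is closed?

The step has a reaction energy of -69.7 kcal/mol in electronic energy between the minima at the two ends of the path at B3LYP-D3(BJ)/def2-SVP in the gas phase.

The path shows a reaction energy of -71.4 kcal/mol in electronic energy between the minima at the two ends of the path at ωB97M-V/def2-TZVP//B3LYP-D3(BJ)/def2-SVP in the gas phase.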